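What happens to the barrier and the transition state of the addition of `C[C:1](C)=[S+:8][O-:9]` to `FC(F)(F)[C:7]#[C:3]C(F)(F)F` when the two methyl groups on C1 are exchanged for two cyanomethyl groups, as in `N#CCC(CC#N)=[S+][O-]`?

Two bonds have to form, C1-C7 and O9-C3. C1-S8 drops to a single bond and C7-C3 drops to a double bond. The chain C1, S8, O9 of the one molecule closes onto the pair C7, C3 of the other, so a ring of five atoms results, with C1, S8, O9, C3 and C7 in it.

The change stands on C1, an atom that gains a bond in this step. Each cyanomethyl group is joined to C1 through its methylene carbon, and its cyano group sits on that methylene carbon. The two trifluoromethyl groups stay in place on C3 and C7. How high is the barrier in each member? How long is C1-C7, the bond at the changed atom, at each transition state, and how long is O9-C3, the bond across the ring? How far has each bond come, and what charge sits on C1?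

Energies come now. The level is ωB97M-V/def2-TZVP//B3LYP-D3(BJ)/def2-SVP in the gas phase and the energies are given in electronic energy, unless something else is named; a barrier is counted from the separated molecules. In the calculation, going from the methyl member to the cyanomethyl member raises the barrier in electronic energy above the separated molecules at ωB97M-V/def2-TZVP//B3LYP-D3(BJ)/def2-SVP in the gas phase by 2.6 kcal/mol, from 14.7 kcal/mol to 17.3 kcal/mol.

Take C1-C7 next, the bond at the changed atom. In the optimised structures, C1-C7 at the transition state of the cyanomethyl member, 2.37 Å, is shorter than that bond at the transition state of the methyl member, 2.44 Å. Across the ring, at the bond between O9 and C3, O9-C3 at the transition state of the cyanomethyl member, 2.03 Å, is longer than that bond at the transition state of the methyl member, 1.96 Å.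

For progress and charges, bond orders are Wiberg bond orders in the IAO basis and charges are IAO charges, at B3LYP-D3(BJ)/def2-SVP. The transition state is early in both members. On the balance of the two new bonds, O9-C3 and C1-C7 are about equally far along at the transition state of the cyanomethyl member.

On the changed atom itself, the charge on C1 at the transition state of the methyl member, -0.07 e, is more positive than that at the transition state of the cyanomethyl member, -0.11 e. The other end of the C1-C7 bond shows -0.17 e on C7 at the transition state of the methyl member, next to -0.15 e on C7 at the transition state of the cyanomethyl member. At the atoms of the other new bond, the two members are about the same in the charge on O9 and the charge on C3, all at the transition state.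

The step ends in the ring compounds `CC1(C)SOC(C(F)(F)F)=C1C(F)(F)F` and `N#CCC1(CC#N)SOC(C(F)(F)F)=C1C(F)(F)F`, and in the calculation the reaction energy in electronic energy between the separate, relaxed molecules of the two sides at ωB97M-V/def2-TZVP//B3LYP-D3(BJ)/def2-SVP in the gas phase for the cyanomethyl member, -56.7 kcal/mol, is lower than that for the methyl member, -54.4 kcal/mol.

And the O9-C3 distance at the transition state: does it go along with the barrier here?

In this pair the lower barrier in electronic energy above the separated molecules at ωB97M-V/def2-TZVP//B3LYP-D3(BJ)/def2-SVP in the gas phase goes with the shorter O9-C3 distance at the transition state.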